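`C[N-:6][N+:9]#[C:5]C(F)(F)F.C[C:2](c1ccoc1)=[O:3]`

The ring of reacting atoms at the saddle point has five members, C5, N9, N6, C2 and O3, and they come from the reaction `C[N-:6][N+:9]#[C:5]C(F)(F)F.C[C:2](c1ccoc1)=[O:3]>>C[N:6]1[N:9]=[C:5](C(F)(F)F)[O:3][C@@:2]1(C)c1ccoc1`. As drawn, from left to right, this step is a 1,3-dipolar cycloaddition of a nitrile imine to a carbonyl group. The nitrile imine `C[N-:6][N+:9]#[C:5]C(F)(F)F` offers three reacting atoms in a row: C5, N9 and N6. N6 carries a methyl group and the formal negative charge. N9 stands in the middle of the row with the formal positive charge and is joined to C5 by a triple bond as drawn. C5 carries a trifluoromethyl group. The other reactant, `C[C:2](c1ccoc1)=[O:3]`, is a methyl ketone: C2 holds a methyl group, a furan ring and a double bond to O3. The furan ring is attached to C2 through a ring carbon that has no bond to the ring oxygen, and none of its atoms carries a label of the reaction. Each end of the three-atom row meets one atom of the carbonyl group, N6 at C2 and C5 at O3. Two bonds form: C5-O3 and N6-C2. O3-C2 drops to a single bond. The triple bond C5-N9 of the nitrile imine appears as a double bond in the product, and the two formal charges are gone. The product `C[N:6]1[N:9]=[C:5](C(F)(F)F)[O:3][C@@:2]1(C)c1ccoc1` contains a new five-membered ring. In it, C2 now bears O3, N6, the methyl group and the furan ring, with a defined configuration as drawn, and C5 bears O3, the trifluoromethyl group and the double bond to N9. Both barriers count from the separated molecules, at B3LYP-D3(BJ)/def2-SVP in the gas phase, with geometries and harmonic frequencies of that level; in this class two molecules meet at the saddle point. The energy that vibrations keep at absolute zero, the zero-point energy, differs between starting point and saddle point: that difference is added. In electronic energy 4.9 kcal/mol, with zero-point energy 5.4 kcal/mol: this reaction's correction comes to +0.5 kcal/mol. 39 reactions counted for the class: a median correction of +1.4 kcal/mol, four in five between +0.8 kcal/mol and +1.9 kcal/mol. A margin of 0.6 kcal/mol around the electronic barrier plus 1.4 kcal/mol took in at least four in five of these reactions: keep it for a further reaction. For this reaction the sum is 6.3 kcal/mol, the computed barrier 5.4 kcal/mol: a gap of 0.9 kcal/mol, outside the margin.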